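In the nitrone `CC[N+:1](=[CH2:9])[O-:8]`, N1 carries an ethyl group and the formal positive charge, and it is bonded to two reacting atoms: the methylene carbon C9 through a double bond, and O8, the atom with the formal negative charge, through a single bond. C9 carries two hydrogens. In `O=S(=O)(c1ccc(Cl)cc1)[C:5]#[N:6]`, the cyano group has its carbon, C5, bonded to the sulfur of a sulfonyl group, and that sulfur also bears a para-chlorophenyl ring; N6, the other atom of the cyano group, has no further neighbour. C9 and O8 flank N1, and C5 and N6 are the two ends of one triple bond.

The reaction as drawn is `CC[N+:1](=[CH2:9])[O-:8].O=S(=O)(c1ccc(Cl)cc1)[C:5]#[N:6]>>CC[N:1]1[CH2:9][N:6]=[C:5](S(=O)(=O)c2ccc(Cl)cc2)[O:8]1`. The step drawn here, read from left to right, is a 1,3-dipolar cycloaddition of a nitrone to a cyano group.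

Two bonds form, C9-N6 and O8-C5, so the product `CC[N:1]1[CH2:9][N:6]=[C:5](S(=O)(=O)c2ccc(Cl)cc2)[O:8]1` holds a ring of five atoms: N1, C9, N6, C5 and O8. The methylene carbon C9 joins the terminal nitrogen N6, and the oxygen O8 joins C5, the carbon that carries the sulfonyl group. C9-N1 drops to a single bond. N6-C5 is a triple bond on the left of the drawing and a double bond on the right. N1 and O8 remain bonded to each other in the ring, and neither bears a formal charge in the product. The sulfonyl group stays on C5 and the ethyl group on N1.

For what comes now, energies are given in electronic energy at B3LYP-D3(BJ)/def2-SVP in the gas phase and a barrier is counted from the complex of the two partners, unless something else is named. Also, charges are IAO charges and bond orders are Wiberg bond orders in the IAO basis.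

Along the path, the atom pairs to watch are C9 with N6 and O8 with C5. 2% of the way along the stretch of the path in which the bonds change, the electronic energy at B3LYP-D3(BJ)/def2-SVP in the gas phase lies 2.6 kcal/mol above the complex of the two partners; C9-N6 measures 2.66 Å (bond order 0.06), O8-C5 measures 2.30 Å (0.12).

Where does the transition state lie on this path? The transition state lies at 52% of the stretch of the path in which the bonds change. How high does it stand? The climb comes out as an 11.9 kcal/mol barrier above the complex of the two partners, in electronic energy at B3LYP-D3(BJ)/def2-SVP in the gas phase. Beside it stands a 14.0 kcal/mol barrier above the complex of the two partners, in electronic energy at ωB97M-V/def2-TZVP//B3LYP-D3(BJ)/def2-SVP in the gas phase. How far have the bond changes come at that point? Judged by how far the bond changes have come at the transition state, 39% on average (under 40% early, over 60% late), the transition state is early; the per cent of the stretch says where it lies on the way, which is another measure. The path has a single stage.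

The pair to look at next is again C9-N6 and O8-C5. 98% of the way along the stretch of the path in which the bonds change, the electronic energy at B3LYP-D3(BJ)/def2-SVP in the gas phase lies 14.2 kcal/mol below the complex of the two partners; C9-N6 measures 1.54 Å (bond order 0.92), O8-C5 measures 1.38 Å (1.02). From the point at 98% of that stretch the energy has 5.9 kcal/mol yet to fall to the minimum at the product end of the path. The step has a -20.1 kcal/mol reaction energy between the minima at the two ends of the path, in electronic energy at B3LYP-D3(BJ)/def2-SVP in the gas phase.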